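The reaction as drawn is `Fc1cc(F)cc(/[CH:8]=[CH:6]/[CH:9]=[CH:1]\[CH:2]=[CH2:5])c1>>Fc1cc(F)cc([C@@H:8]2[CH2:5][CH:2]=[CH:1][CH:9]=[CH:6]2)c1`. The reactant is an open chain of six carbon atoms, running C8, C6, C9, C1, C2, C5, with three carbon-carbon double bonds in alternation: C6-C8, C1-C9 and C5-C2. One end of the chain, C8, carries an aryl ring and one hydrogen; that ring bears two fluorine atoms, both meta to the ring carbon joined to C8. The other end, C5, is a methylene end with two hydrogens. The four inner atoms C6, C9, C1 and C2 each carry one hydrogen. The double bond C6-C8 is drawn trans, with the aryl ring and C9 on opposite sides, and the central double bond C1-C9 is drawn cis, with C6 and C2 on the same side.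

As drawn, from left to right, this step is a 6 pi electrocyclic ring closure.

The two ends of the chain are the atoms that join: C5-C8 forms, and it is the one new bond between atoms that were apart in the reactant. C6-C8, C1-C9 and C5-C2 each drop to a single bond. C9-C6 and C2-C1, drawn single in the reactant, each rise to a double bond. The aryl ring and its two fluorine atoms stand outside these changes. The product, `Fc1cc(F)cc([C@H:8]2[CH:6]=[CH:9][CH:1]=[CH:2][CH2:5]2)c1`, holds a new six-membered carbon ring, closed by C5-C8. In it C5 is a ring methylene, and C8 is a saturated ring carbon bearing the aryl ring and one hydrogen. C8 is a stereocentre, drawn as one enantiomer.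

Both barriers are electronic energies in the gas phase, counted from the reactant at its lowest located minimum, on geometries from B3LYP-D3(BJ)/def2-SVP. From B3LYP-D3(BJ)/def2-SVP to ωB97M-V/def2-TZVP this step's barrier goes from 28.0 kcal/mol to 29.2 kcal/mol: by +1.2 kcal/mol. In its class, 171 steps computed alike, the same change comes to +1.8 kcal/mol in the median and to between +1.0 kcal/mol and +3.1 kcal/mol in eight of ten: this step lies inside that span. For a next step of this class computed alike: add the class's median to the barrier at B3LYP-D3(BJ)/def2-SVP and allow for 1.3 kcal/mol: so near the sum came to the barrier at ωB97M-V/def2-TZVP in eight of ten or more of these steps. Held against this step: the sum, 29.8 kcal/mol, lies 0.6 kcal/mol from the barrier at ωB97M-V/def2-TZVP, 29.2 kcal/mol: inside the allowance.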